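`C1CC1[NH2+:3][BH3-:4].CC(C)[N:7]=[CH2:8]`

What does swapping the isopropyl group on N7 for a 2-fluorophenyl group do to the barrier of this double hydrogen transfer?

Let us start with what is drawn. The isopropyl reaction, with its reacting atoms labelled, is `C1CC1[NH2+:3][BH3-:4].CC(C)[N:7]=[CH2:8]>>C1CC1[NH:3][BH2:4].CC(C)[NH:7][CH3:8]`. On the left, N3 bears a cyclopropyl group and H3, and B4 beside it bears H4. The imine partner carries its group on N7, and in the other member that imine is `[CH2:8]=[N:7]c1ccccc1F`. The change therefore sits on an atom that gains a bond: H3-N7 forms. C8 stands next to N7, and H4-C8 forms there. H3-N3 and B4-H4 break.

Now look at it as a forecaster did, with the structures alone. The forecaster reasoned that the hydride delivery to C8 would be the more demanding transfer. It expected the 2-fluorophenyl group to draw electron density from N7 and make C8 a better hydride acceptor. It reasoned that the isopropyl group would leave C8 less electrophilic. The forecaster thought that a basic N7 would ease the proton transfer in the isopropyl member, but it judged the carbon end to dominate. The forecaster expected the 2-fluorophenyl member to have the lower barrier, and it judged that the basicity effect would trim the gap.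

The setting, unless another is named: electronic energy, ωB97M-V/def2-TZVP//B3LYP-D3(BJ)/def2-SVP, the gas phase, with a barrier measured from the separated molecules. The blind forecast that the 2-fluorophenyl member would have the lower barrier holds: the barrier in electronic energy above the separated molecules at ωB97M-V/def2-TZVP//B3LYP-D3(BJ)/def2-SVP in the gas phase for the 2-fluorophenyl member, 5.9 kcal/mol, is lower than that for the isopropyl member, 13.1 kcal/mol. As for the size, the blind forecast of 2.0 kcal/mol for the gap by which the 2-fluorophenyl member would lie below the other, both barriers taken in electronic energy above the separated molecules at ωB97M-V/def2-TZVP//B3LYP-D3(BJ)/def2-SVP in the gas phase, came out 5.2 kcal/mol too small. In the calculation, the barrier in electronic energy above the separated molecules at ωB97M-V/def2-TZVP//B3LYP-D3(BJ)/def2-SVP in the gas phase of the isopropyl member lies 7.2 kcal/mol above that of the 2-fluorophenyl member.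

What differs at the two transition states? The charges are IAO charges and the bond orders are of Wiberg's kind, in the IAO basis, at B3LYP-D3(BJ)/def2-SVP. The transition state is early in both members.

Begin with H3-N7, the new bond on the changed atom. The share of its change in bond order that H3-N7 has made at the transition state of the isopropyl member, 37%, is larger than that at the transition state of the 2-fluorophenyl member, 23%. The bond that H3 leaves is H3-N3, and for it the share of its change in bond order that H3-N3 has made at the transition state of the 2-fluorophenyl member, 23%, is smaller than that at the transition state of the isopropyl member, 38%. Then comes the hydride side, at C8, the atom next to N7. The share of its change in bond order that H4-C8 has made at the transition state of the isopropyl member, 37%, is smaller than that at the transition state of the 2-fluorophenyl member, 44%. On the boron end of that transfer, the share of its change in bond order that B4-H4 has made at the transition state of the 2-fluorophenyl member, 47%, is larger than that at the transition state of the isopropyl member, 41%.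

How evenly do the bonds change within each member? At the transition state of the isopropyl member, H3-N7, H4-C8, H3-N3 and B4-H4 are about equally far along. Turning to the aryl imine, at the transition state of the 2-fluorophenyl member, H3-N3 and H3-N7 are about equally far along, and B4-H4 and H4-C8 are about equally far along at the transition state of the 2-fluorophenyl member. At the transition state of the 2-fluorophenyl member, H3-N7 is less advanced than H4-C8.

Now the charges. The two members are about the same in the charge on H3, the charge on C8 and the charge on N7, all at the transition state. On the amine-borane side, the charge on N3 at the transition state of the 2-fluorophenyl member, -0.29 e, is more positive than that at the transition state of the isopropyl member, -0.32 e, and the charge on B4 at the transition state of the isopropyl member, -0.22 e, is more negative than that at the transition state of the 2-fluorophenyl member, -0.19 e.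

Where does the step end? The reaction energy in electronic energy between the separate, relaxed molecules of the two sides at ωB97M-V/def2-TZVP//B3LYP-D3(BJ)/def2-SVP in the gas phase for the isopropyl member, -29.5 kcal/mol, is higher than that for the 2-fluorophenyl member, -35.9 kcal/mol.

Does the share of its change that H3-N7 has made at the transition state go along with the barrier here?

In this pair the lower barrier in electronic energy above the separated molecules at ωB97M-V/def2-TZVP//B3LYP-D3(BJ)/def2-SVP in the gas phase goes with the smaller share of its change in bond order that H3-N7 has made at the transition state.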